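Before any number, look at what sits on the reacting atoms in `O[C@@H]1[C@@H]([OH:3])[C@@H]2O[C@H](c3ccc4ccccc4c3)OC[C@H]2O[C@H]1c1ccccc1.CC(C)[C:1](=O)[n+:2]1ccc(N2CCCC2)cc1.C[C:8](=O)[O-:6]>>CC(C)[C:1](=O)[O:3][C@@H]1[C@@H](O)[C@H](c2ccccc2)O[C@@H]2CO[C@@H](c3ccc4ccccc4c3)O[C@@H]12.C[C:8](=O)[OH:6].c1c[n:2]ccc1N1CCCC1`. C1 bears a doubly bonded oxygen and an isopropyl group, and it is bonded to N2, the positively charged nitrogen of a pyridine ring that carries a pyrrolidine ring opposite N2. O3 is a hydroxyl oxygen of the substrate. Its ring carbon has two carbon neighbours: one bears the second hydroxyl group and the other bears a ring oxygen. O6 is an oxygen of the acetate, bonded to C8. What must change? O3-C1 forms and H3-O6 forms, while C1-N2 and O3-H3 break. The drawing shows an acyl transfer from an acyl pyridinium ion to an alcohol, with a carboxylate taking the proton.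

What could be said from the structures alone? The forecaster pictured the reactants as a tightly bound ion pair in the gas phase. It reasoned that part of that stabilisation must be given up, but that the charges would cancel and that the electrophile would be very reactive. The isopropyl group beside C1 and the ring neighbours of O3 should add some cost, so the forecaster concluded that the collapse would not be barrierless. In the gas phase acetate should be a very strong base, so the forecaster expected the proton transfer to be well advanced at the saddle point. It reasoned that O3 would gain nucleophilicity only on giving up H3. The forecaster expected O3-C1 to be partly formed but long, since the oxygen should need to approach only moderately before the pyridine leaves.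

What, then, does the transition state look like? The computed structure shows an O3-C1 distance of 2.09 Å and H3-O6 at 1.06 Å and C1-N2 at 1.52 Å and O3-H3 at 1.42 Å at the transition state. As to the forming carbon-oxygen bond, the forecast of 1.75 Å for O3-C1 lay 0.34 Å too short. The guess of 1.25 Å for O3-H3 proved 0.17 Å too short. Lengths need a reference, so what did the two breaking bonds measure in the reactant? That structure has a C1-N2 separation of 1.46 Å at the reactant end of the path and O3-H3 measuring 1.00 Å at the reactant end. And the two forming bonds in the product? There the calculation shows O3-C1 measuring 1.36 Å at the end of the path and H3-O6 measuring 0.97 Å at the path's product end.

Do lengths say how much bonding is present? Here, GFN2-xTB yielded the bond orders, of Wiberg's kind. At O3, the transition state carries a bond order of 0.27 for O3-C1 in the transition structure and a bond order of 0.19 for O3-H3. The bonds at O6 and N2 show a bond order of 0.64 for H3-O6 and a bond order of 0.84 for C1-N2. The acetate itself has a bond order of 1.20 for C8-O6.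

What is the barrier? Both geometries and energies were computed with OrbMol v2, a neural network potential. The potential imitates ωB97M-V/def2-TZVPD. A small network taught on like steps at the potential's target DFT level adjusted the electronic energies and left the geometries unchanged. For all that comes next, energies are gas-phase electronic energy, measured from the reactant-side minimum; at the reactant end the molecules lie together as one complex. The step faces a 24.6 kcal/mol barrier. The blind guess of 13.0 kcal/mol for the barrier was 11.6 kcal/mol too low. And where does the step end? The calculation places it at a reaction energy of -1.6 kcal/mol, from the first minimum to the last, the products staying together as one complex. One arrangement and conformer of the partners was followed, and a lower one is not ruled out. Zero-point energy is left out of the electronic energies, and a hydrogen moves in this step. A hydrogen bond that is not drawn joins a hydroxyl hydrogen of the substrate to a carboxylate oxygen of the acetate at the start. The path ends with the pyridine off the carbon, and a shallow adduct in between cannot be ruled out at the reference level.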